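Start with what sits around the reacting atoms. The azide `N#CC[N:9]=[N+:1]=[N-:8]` is a chain of three nitrogens. N9 at one end carries a cyanomethyl group, N1 stands in the middle, and N8 at the other end is terminal and bears no substituent. The alkyne `[CH:5]#[C:6]c1ccc(F)cc1` has two different ends as well. C6 carries the aryl ring with its para fluorine, and C5 carries a hydrogen.

Which ends can meet? Two bonds form on each path, and each product holds a ring of five atoms, three nitrogens and two carbons. On the path named substituted carbon at substituted nitrogen, N9-C6 and N8-C5 form, as in `N#CC[N:9]=[N+:1]=[N-:8].Fc1ccc([C:6]#[CH:5])cc1>>N#CC[n:9]1[n:1][n:8][cH:5][c:6]1-c1ccc(F)cc1`. The product puts the aryl ring and the cyanomethyl group on neighbouring ring atoms: `N#CC[n:9]1[n:1][n:8][cH:5][c:6]1-c1ccc(F)cc1`. On the path named substituted carbon at terminal nitrogen, N9-C5 and N8-C6 form, as in `N#CC[N:9]=[N+:1]=[N-:8].Fc1ccc([C:6]#[CH:5])cc1>>N#CC[n:9]1[n:1][n:8][c:6](-c2ccc(F)cc2)[cH:5]1`. This product has the two groups apart: `N#CCn1cc(-c2ccc(F)cc2)nn1`.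

What should the structures alone lead one to expect? The forecaster reasoned that the cyano group would draw electron density from the azide and lower its empty orbital. It reasoned that the filled orbital of the alkyne would then meet that empty orbital. The empty orbital should be larger at N8, and the filled orbital should be larger at C5. Matching large with large would put N8 onto C5 and N9 onto C6. The forecaster judged that this electronic bias would be weak. The forecaster reasoned that the aryl ring on C6 would come into contact with the methylene group at N9 on that path, and that the penalty would be small. The other path should keep the two groups on opposite sides of the ring. The forecaster thought that the penalty would roughly cancel the electronic bias. The forecaster expected that the two barriers would come out about the same, and that the gap between them would be small.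

Barriers are counted from the separated molecules; unless something else is named they are given in electronic energy, in the gas phase, at ωB97M-V/def2-TZVP//B3LYP-D3(BJ)/def2-SVP. On the heights of the two barriers, the blind forecast that the two barriers would come out about the same does not hold: the barrier in electronic energy above the separated molecules at ωB97M-V/def2-TZVP//B3LYP-D3(BJ)/def2-SVP in the gas phase on the substituted carbon at substituted nitrogen path, 17.8 kcal/mol, is lower than that on the substituted carbon at terminal nitrogen path, 20.0 kcal/mol. The blind forecast of 0.6 kcal/mol for the gap between the two barriers in electronic energy above the separated molecules at ωB97M-V/def2-TZVP//B3LYP-D3(BJ)/def2-SVP in the gas phase came out 1.6 kcal/mol too small.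

What do the two transition states look like? By bond order is meant the Wiberg bond order in the IAO basis, at B3LYP-D3(BJ)/def2-SVP. How far have the forming bonds come on the substituted carbon at substituted nitrogen path? N9-C6 has covered 19% of the way to its product bond order at the transition state of the substituted carbon at substituted nitrogen path, and N8-C5 has covered 25% of the way to its product bond order.

The same question goes to the other path. N9-C5 has covered 22% of the way to its product bond order at the transition state of the substituted carbon at terminal nitrogen path, and N8-C6 has covered 21% of the way to its product bond order. N9-C5 and N8-C6 are about equally far along at the transition state of the substituted carbon at terminal nitrogen path.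

That brings the fork to its verdict. The barrier in electronic energy above the separated molecules at ωB97M-V/def2-TZVP//B3LYP-D3(BJ)/def2-SVP in the gas phase of the substituted carbon at terminal nitrogen path lies 2.2 kcal/mol above that of the substituted carbon at substituted nitrogen path. The substituted carbon at substituted nitrogen path is favoured over the substituted carbon at terminal nitrogen path, of the paths computed.

What sets the two transition states apart? Take the position on the way to the products. The transition state is early in both paths. Set side by side, the mean share of their change in bond order that the two forming bonds have made at the transition state of the substituted carbon at substituted nitrogen path, 22%, and that at the transition state of the substituted carbon at terminal nitrogen path, 21%, are about the same. The balance between the two forming bonds is a separate question, and here the synchronicity at the transition state of the substituted carbon at substituted nitrogen path, 0.86, is smaller than that at the transition state of the substituted carbon at terminal nitrogen path, 0.96.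

What of the products at the far side of each barrier? The reaction energy in electronic energy between the separate, relaxed molecules of the two sides at ωB97M-V/def2-TZVP//B3LYP-D3(BJ)/def2-SVP in the gas phase on the substituted carbon at substituted nitrogen path, -73.2 kcal/mol, and that on the substituted carbon at terminal nitrogen path, -73.9 kcal/mol, are about the same.

And what of the level used for the geometries? The barrier in electronic energy above the separated molecules at B3LYP-D3(BJ)/def2-SVP in the gas phase on the substituted carbon at terminal nitrogen path, 14.4 kcal/mol, is higher than that on the substituted carbon at substituted nitrogen path, 11.8 kcal/mol.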